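`CN1[CH2:1][CH:5]=[C:2](Br)[CH2:8]1>>Cn1[cH:1][cH:5][c:2](Br)[cH:8]1.[H][H]`

`CN1[CH2:1][CH:5]=[CH:2][CH2:8]1>>Cn1[cH:1][cH:5][cH:2][cH:8]1.[H][H]`

The two reactions shown share their class: either one, taken from left to right as drawn, is a loss of dihydrogen from a five-membered ring (a 1,4-elimination across the ring).

The one change between the structures is on C2: it carries a bromine atom in the bromo member and a hydrogen atom in the hydrogen member. The left-hand side of each reaction is one molecule, a five-membered ring of the nitrogen, C1, C5, C2 and C8, with C1 and C8 as methylene carbons. The right-hand side is two molecules: the ring, now lacking H1 and H8, and dihydrogen. The new bond is H1-H8. H1-C1 and C8-H8 are gone. C1-C5 and C2-C8 gain double-bond character, and C5-C2 drops to a single bond. On both sides, the changed group stands on C2, an atom whose ring bonds change. That places it next to C8, which loses its bond to H8, and two bonds away from C1, which loses its bond to H1.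

Reaction energies are ranked with their signs, the more negative being the lower, and not ranked at 1.0 kcal/mol or less apart; reactants and products keep the structures optimised at B3LYP-D3(BJ)/def2-SVP, where their harmonic frequencies are computed as well; only the kind of energy changes; level and medium stay B3LYP-D3(BJ)/def2-SVP and the gas phase; both reaction energies are defined alike: the difference between the separate, relaxed molecules of the two sides, with the left-hand side subtracted; each free energy is that of ideal gases at 1 atm and 298.15 K; both reactions split one molecule into two; the entropy gained with the new free motion enters only the free energy, with a minus sign.

The bromo member's reaction energy in electronic energy amounts to 5.6 kcal/mol, the hydrogen member's to 3.6 kcal/mol; the hydrogen member's reaction energy is the lower of the two, by 2.0 kcal/mol.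

For the reaction energy in free energy the calculation returns -9.2 kcal/mol for the bromo member and -11.2 kcal/mol for the hydrogen member: the hydrogen member is lower in reaction energy by 2.0 kcal/mol.

The hydrogen member's reaction energy less the bromo member's equals the energy of an exchange on paper, in which the hydrogen member's reaction runs forwards and the bromo member's backwards.

From electronic energy to free energy, -14.8 kcal/mol is the shift of the bromo member's reaction energy and -14.8 kcal/mol that of the hydrogen member's; the difference is -2.0 kcal/mol both times: unchanged to the tenth.

In this class, where 213 pairs of 178 reactions are counted, the median shift of a reaction energy is 14.7 kcal/mol in size, the median change of a difference 0.2 kcal/mol; eight in ten differences change by 0.4 kcal/mol or less; a lower member is named in electronic energy in 88 pairs; in free energy that member stays lower in 74, gives way in none, and the call is too close in 14; that count includes this pair.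

For a pair of the class that was not counted, no correction is applied: the difference in electronic energy is taken over in free energy, and eight times out of ten that misses by 0.4 kcal/mol or less; in 74 of the 88 ranked pairs the lower member stays the same; the 0.2 kcal/mol of a difference compares with 14.7 kcal/mol for a reaction energy on its own: at least double; what is measured is the change of the kind of energy, not the error of the harmonic treatment.

In this pair the difference is the same to the tenth at both settings, within the rule's 0.4 kcal/mol; the hydrogen member stays the lower member, in electronic energy and in free energy.

How often such an estimate holds was counted on some computed cases of the class; for further cases it may hold less often.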